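`Fc1c(F)c(F)c([C@@H:9]([CH3:1])[O:4][CH:3]=[O:7])c(F)c1F>>Fc1c(F)c(F)c([CH:9]=[CH2:1])c(F)c1F.[O:4]=[CH:3][OH:7]`

`CC(=O)c1ccc([C@@H:9]([CH3:1])[O:4][CH:3]=[O:7])cc1>>CC(=O)c1ccc([CH:9]=[CH2:1])cc1.[O:4]=[CH:3][OH:7]`

As drawn, from left to right, either reaction is an ester pyrolysis (syn elimination of an acid from a carboxylic or carbonic ester).

Both reactions share one reacting framework: an ester of formic acid whose alcohol-side carbon, C9, carries a hydrogen, the methyl carbon C1, the ester oxygen O4 and an aryl ring. The formyl carbon C3 is bonded to O4 and doubly bonded to O7, and H1 is one of the three hydrogens on C1. In both reactions, H1-O7 forms, while H1-C1 and C9-O4 break. As drawn, C1-C9 rises to a double bond, O4-C3 rises to a double bond, and C3-O7 drops to a single bond. At the transition state, the reacting atoms C1, H1, O7, C3, O4 and C9 form a ring of six atoms.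

The one change between the two reactions is the aryl ring on C9. In the pentafluorophenyl member, that ring carries five fluorine atoms, one on each ring carbon that is not bonded to C9. In the 4-acetylphenyl member, it carries one acetyl group, at the ring position opposite the bond to C9, and hydrogen on the other four ring carbons. The varied group sits directly on C9, a reacting atom that loses its bond to O4. Each reaction gives formic acid, in which O4 is the carbonyl oxygen and O7 carries the former H1, and an alkene in which C9 and C1 form a vinyl group on the aryl ring.

Each structure is the one optimised in the gas phase, with the solvent model added by a single-point calculation; the barriers are given in electronic energy, all of them at B3LYP-D3(BJ)/def2-SVP; at 1.0 kcal/mol or less a gap counts as too close to call; the zero of both barriers is the reactant at its lowest located minimum.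

In the gas phase the calculation gives 44.8 kcal/mol for the pentafluorophenyl member and 43.8 kcal/mol for the 4-acetylphenyl member; the gap, 1.0 kcal/mol, is too close to call.

The pentafluorophenyl member comes to a barrier of 44.4 kcal/mol in a conductor-like polarizable continuum model of toluene, the 4-acetylphenyl member to one of 43.0 kcal/mol, a gap of 1.4 kcal/mol with the 4-acetylphenyl member as the lower.

The change from the gas phase to the conductor-like model of toluene moves the pentafluorophenyl member's barrier by -0.4 kcal/mol and the 4-acetylphenyl member's by -0.8 kcal/mol; with its sign, as the 4-acetylphenyl member's barrier less the pentafluorophenyl member's, the gap reads -1.0 kcal/mol and then -1.4 kcal/mol: a move of 0.4 kcal/mol.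

Across 157 counted pairs of 169 reactions in this class, the sizes of the moves have these medians: 0.4 kcal/mol for a barrier, 0.4 kcal/mol for a gap; for eight of ten gaps the move is 0.8 kcal/mol or less; where the gap is called in the gas phase, in 105 pairs, the order holds in the conductor-like model of toluene in 100, turns in none and is too close to call in 5; this pair is one of those counted.

As for a further pair of this class, the estimate of the gap in the conductor-like model of toluene is the gap in the gas phase, to within 0.8 kcal/mol in eight cases of ten; a barrier by itself moves by 0.4 kcal/mol in the median, no further than a gap (0.4 kcal/mol); the 0.8 kcal/mol comes from the spread of the gaps' moves and says nothing of the error of the continuum model.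

Here the gap moves by 0.4 kcal/mol, which is within the allowance of 0.8 kcal/mol; in the gas phase the two are too close to call; in the conductor-like model of toluene the 4-acetylphenyl member has the lower barrier.

How often such an estimate holds was counted on some computed cases of the class; for further cases it may hold less often.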